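`C[C:3]#[N+:2][CH2-:1].C[C:4]#[C:6]C1CCCC1`

Notes for later, on one swap in one reaction pair.

Same in both reactions: the partner `C[C:4]#[C:6]C1CCCC1`, a carbon-carbon triple bond between C4 and C6, with a methyl group on C4 and a cyclopentyl group on C6. Same on the other partner: the methylene end C1 is bonded to N2, and N2 is triple-bonded to C3, with a formal plus charge on N2 and a formal minus charge on C1. Same bonds to make: C3-C6 and C1-C4 form, and C1, N2, C3, C6 and C4 close into one ring. In the product, C4 and C6 are joined by a double bond, and so are N2 and C3. Drawn for the methyl member, the whole step is `C[C:3]#[N+:2][CH2-:1].C[C:4]#[C:6]C1CCCC1>>C[C:3]1=[N:2][CH2:1][C:4](C)=[C:6]1C1CCCC1`.

What differs is the group on C3: hydrogen in `[CH:3]#[N+:2][CH2-:1]`, the hydrogen member, and methyl in `[CH2-:1][N+:2]#[C:3]C`, the methyl member. That group sits directly on an atom that takes on a new bond. C1, the other reacting end of the same partner, lies two bonds away from C3, across N2.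

Open questions. What happens to the barrier when hydrogen gives way to methyl? At the transition state, does the new bond at C3 change, the one at C1, or both? And where does the step end in each case?

Convention for every energy below: energies are given in electronic energy at ωB97M-V/def2-TZVP//B3LYP-D3(BJ)/def2-SVP in the gas phase, unless something else is named, and a barrier is counted from the complex of the two partners. The swap on C3 comes to this: going from the hydrogen member to the methyl member lowers the barrier in electronic energy above the complex of the two partners at ωB97M-V/def2-TZVP//B3LYP-D3(BJ)/def2-SVP in the gas phase by 2.0 kcal/mol, from 16.2 kcal/mol to 14.2 kcal/mol.

Next, the two transition states side by side. One more convention before any talk of progress: by bond order is meant the Wiberg bond order in the IAO basis, at B3LYP-D3(BJ)/def2-SVP. The group sits on C3. The bond to ask about now is C3-C6. How long is it in each member, and how much of its change in bond order has it made? The two members are about the same in the C3-C6 distance, the share of its change in bond order that C3-C6 has made and the share of its change in bond order that C1-C4 has made, all at the transition state.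

The other new bond sits at C1, the methylene end. How long is C1-C4 in the two members? C1-C4 at the transition state of the methyl member, 2.52 Å, is longer than that bond at the transition state of the hydrogen member, 2.43 Å.

Now the two bonds against each other inside one structure. C3-C6 at the transition state of the hydrogen member, 2.45 Å, and C1-C4, 2.43 Å, are about the same, and C1-C4 and C3-C6 are about equally far along at the transition state of the hydrogen member. The methyl structure next: C3-C6 at the transition state of the methyl member, 2.44 Å, is shorter than C1-C4, 2.52 Å, while C1-C4 and C3-C6 are about equally far along at the transition state of the methyl member.

Where on the path do these structures sit? The transition state is early in both members. And where does the step end? In the calculation, the reaction energy in electronic energy between the minima at the two ends of the path at ωB97M-V/def2-TZVP//B3LYP-D3(BJ)/def2-SVP in the gas phase for the hydrogen member, -87.0 kcal/mol, is higher than that for the methyl member, -89.5 kcal/mol.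

How does the C1-C4 distance at the transition state go with the barrier in this pair?

In this pair the lower barrier in electronic energy above the complex of the two partners at ωB97M-V/def2-TZVP//B3LYP-D3(BJ)/def2-SVP in the gas phase goes with the longer C1-C4 distance at the transition state.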